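`C1CC1[c:8]1[n:4][n:5][cH:2][n:1][n:6]1.[CH:7]#[CH:9]>>C1CC1[C@@:8]12[N:4]=[N:5][C@@H:2]([N:1]=[N:6]1)[CH:7]=[CH:9]2`

`C1COC([c:8]2[n:4][n:5][cH:2][n:1][n:6]2)O1.[CH:7]#[CH:9]>>C1COC([C@:8]23[N:4]=[N:5][C@H:2]([N:1]=[N:6]2)[CH:7]=[CH:9]3)O1`

The two reactions shown share their class: either one, taken from left to right as drawn, is a Diels-Alder reaction of an azine with an alkyne.

The cyclopropyl member carries a cyclopropyl ring on C8 where the 1,3-dioxolan-2-yl member carries a 1,3-dioxolan-2-yl ring, joined through the carbon between its two oxygens; that is the one change between the two. On the left-hand side of each reaction stand the alkyne and a six-membered ring of four nitrogen and two carbon atoms. C8 and C2 are the ring carbons, with N4 and N5 linking them on one side and N1 and N6 on the other; C7 and C9 are the alkyne carbons, joined by a triple bond. On the right-hand side stands one bicyclic molecule, with C8 and C2 as bridgeheads linked by three two-atom bridges: N4 and N5, N1 and N6, C9 and C7. C2-C7 and C8-C9 form, and no bond between two atoms is gone. N1-N6 and N5-N4 rise to double bonds, while C2-N1, C2-N5, N6-C8 and N4-C8 drop to single bonds. C7-C9, triple on the left-hand side, is double on the right-hand side. On both sides the changed group stands directly on C8, an atom whose bonds change, at one end of the new bond C8-C9 and across the ring from C2.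

Lower means further towards the negative; at 1.0 kcal/mol or less apart, two reaction energies are too close to call; reactants and products keep the structures optimised at B3LYP-D3(BJ)/def2-SVP, where their harmonic frequencies are computed as well; right-hand side less left-hand side, taken between the separate, relaxed molecules of the two sides: that is either member's reaction energy; the four reaction energies are computed at B3LYP-D3(BJ)/def2-SVP for the gas phase; the zero-point-corrected energy of a molecule is its electronic energy together with what its harmonic vibrations hold at absolute zero.

In electronic energy the cyclopropyl member shows a reaction energy of -38.8 kcal/mol, the 1,3-dioxolan-2-yl member one of -43.7 kcal/mol, so that the 1,3-dioxolan-2-yl member lies 4.9 kcal/mol lower.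

For the reaction energy in the zero-point-corrected energy the calculation returns -35.0 kcal/mol for the cyclopropyl member and -39.8 kcal/mol for the 1,3-dioxolan-2-yl member; the difference comes to 4.8 kcal/mol, and the lower value belongs to the 1,3-dioxolan-2-yl member.

The difference, the 1,3-dioxolan-2-yl member's reaction energy less the cyclopropyl member's, is what a formal exchange would cost or give: the 1,3-dioxolan-2-yl member's reaction forwards together with the cyclopropyl member's backwards.

As the kind of energy changes, the cyclopropyl member's reaction energy shifts by +3.8 kcal/mol, the 1,3-dioxolan-2-yl member's by +3.9 kcal/mol; that takes the difference from -4.9 kcal/mol to -4.8 kcal/mol: a change of 0.1 kcal/mol.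

In this class, where 100 pairs of 84 reactions are counted, one reaction energy shifts by 3.5 kcal/mol and a pair's difference by 0.3 kcal/mol (median sizes); in eight pairs out of ten the difference changes by 0.5 kcal/mol at most; a lower member can be named in electronic energy in 82 pairs: in the zero-point-corrected energy the same member is lower in 75, the other in none, and the call is too close in 7; the pairs counted for the class include this pair.

On a further pair from this class, no correction is applied: the difference in electronic energy is taken over in the zero-point-corrected energy, and eight times out of ten that misses by 0.5 kcal/mol or less; the lower member stays the lower in 75 of 82 pairs that can be ranked; for a single reaction energy the median shift is 3.5 kcal/mol: at least twice a difference's 0.3 kcal/mol; the counts compare one setting with the other and give no verdict on the harmonic treatment.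

Carried over unchanged, this pair's difference would be off by 0.1 kcal/mol, within the 0.5 kcal/mol allowed; in electronic energy as in the zero-point-corrected energy, the lower reaction energy belongs to the 1,3-dioxolan-2-yl member.

How often such an estimate holds was counted on some computed cases of the class; for further cases it may hold less often.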